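Begin with the groups beside the turning bond, first in `Cc1[n:1][c:2](-[c:6]2[cH:3]ccc[c:8]2[C:7](F)(F)[F:4])[c:10]2[n:5]nn(-c3c(cc(C)cc3C)C)c2n1`, case A, then in `[c:14]1([c:12](-[n:13]2[c:16]([CH3:15])nc(C(OC)=O)[n:18]2)[cH:11]ccc1)C(F)(F)[F:19]`, case B. What guards each axis? Next to the axis of case A, N1 is bare, C10 belongs to a fused ring, C3 bears a hydrogen and C8 bears a trifluoromethyl group. Around N13-C12 of case B, N18 is bare, C16 bears a methyl group, C11 bears a hydrogen and C14 bears a trifluoromethyl group. Keep those neighbours in mind as you read on. The step, each time, is a turn about the bond that joins two aromatic rings, through the plane. Compare the drawings and you find one half repeated: each axis ends on a benzene ring, and that ring has the same pair of neighbours beside the axis. The other half differs. In case A the axis starts from carbon C2 of a pyrimidine ring fused to a triazole ring, and in case B it starts from nitrogen N13 of an unfused triazole ring. Both offer a bare nitrogen on one edge, and the other edge carries the real difference: the nitrogen N5 of the fused ring in case A, the hydrogens of a methyl group in case B. The source of energies and structures is OrbMol v2, a neural network potential.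

Take case A first, and follow the ring as it swings through. What meets what on the way over? At the transition state C10 of case A faces C3 and N1 faces C8. How far must the ring turn? The angle between the two ring planes of case A reads 0° at the saddle point, against about 50° in the form it leaves and about 50° in the form it reaches. At the transition state the torsion C10-C2-C6-C8 of case A comes to 180°. Now look at the edges, one at a time. Where C10 of case A passes C3, the nearest approach is N5···H3 at 2.13 Å. At the saddle point, where N1 of case A meets C8, N1···F4 is down to 2.69 Å. What of the bond and the angle at the axis? C2-C6 of case A is 1.48 Å in the form it leaves, 1.49 Å at the transition state and 1.48 Å in the form it reaches. The angle N1-C2-C6 of case A keeps the value 119° from start to end. Does anything else move? The group joined through C8-C7 of case A turns as well. At the transition state the dihedral angle C6-C8-C7-F4 of case A comes to -62°. Now count the cost of this passage. Barriers start from the starting form, in gas-phase electronic energy. The passage costs you a barrier of 3.0 kcal/mol for case A. Each barrier comes from one starting conformer only. Where does the ring land? The end of case A lies at 0.0 kcal/mol against the start, which counts as level. The potential imitates ωB97M-V with def2-TZVPD.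

Turn now to case B and run the same walk around N13-C12. Which edges pass each other here? Going through the plane brings C16 of case B past C11 and N18 past C14. What turn does this ring make? The twist of one ring against the other of case B reads 0° at the saddle point, against about 90° in the form it leaves and about 90° in the form it reaches. The torsion C16-N13-C12-C14 of case B is 180° in the transition state. Check the edges again, the methyl edge first. At the transition state, where C16 of case B meets C11, H15···H11 is down to 2.04 Å. On the edge where N18 of case B faces C14, the closest contact at the saddle point is N18···F19 at 2.64 Å. And the axis itself? N13-C12 of case B is 1.43 Å at all three points. The angle N13-C12-C11 of case B stays at 118° throughout. What does the climb come to? Here you reach a saddle point 9.4 kcal/mol above the start for case B. Where does it end? The end minus the start of case B comes to 0.0 kcal/mol, and the two count as level. Each molecule has a single computed transition state here, and more may exist. Which of the pair gets over at the cheaper price? Case A passes over a barrier 6.4 kcal/mol lower than that of case B. Read the drawings once again: a methylated phenyl ring sits on the fused triazole of case A, and a methyl ester sits on the triazole of case B. These molecules differ in more than the groups beside the axis.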